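Student: What happens to the bonds when this carbene meets this alkyne, and how high is the climb?

Tutor: Start with what the drawing gives you: `[Cl:7][C:8][Cl:9].CC(C)(C1CC1)[C:6]#[CH:1]>>CC(C)(C1CC1)[C:6]1=[CH:1][C@@:8]1([Cl:7])[Cl:9]`. C8 is the carbene carbon, and it carries the two chlorines, Cl7 and Cl9. C1 is the terminal alkyne carbon and bears hydrogen. C6, the other alkyne carbon, is joined to a quaternary carbon that bears two methyl groups and a cyclopropyl ring. The new bonds are C8-C1 and C8-C6. As drawn, from left to right, this step is an addition of a singlet carbene to an alkyne (a cyclopropene forms).

Before any numbers, take the reasoning of a forecaster who saw the structures alone. The forecaster reasoned that the two chlorines would donate into the empty orbital of C8 and leave an electrophilic carbene. It expected a single stage with no intermediate. The forecaster reasoned that the carbene would start bonding at C1 because the alkyl group on C6 could stabilize positive character there. The quaternary carbon should also push the carbene away from C6. It expected C8-C1 to run clearly ahead of C8-C6 at the transition state, with C8-C6 forming on the descent. The forecaster reasoned that alkynes would react less readily than alkenes with this carbene, and it expected a real barrier above the complex of the partners. It guessed an early transition state with bonding only partly developed.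

Now to the calculation. Energies are given in electronic energy at B3LYP-D3(BJ)/def2-SVP in the gas phase, unless something else is named, and a barrier is counted from the complex of the two partners. By bond order is meant the Wiberg bond order in the IAO basis.

Where does the transition state lie? The transition state comes at 41% of the stretch of the path in which the bonds change. Look at C8-C1 and C8-C6 there: at 41% of the stretch of the path in which the bonds change the electronic energy at B3LYP-D3(BJ)/def2-SVP in the gas phase is 3.6 kcal/mol above the complex of the two partners, with C8-C1 at 2.54 Å (bond order 0.27), C8-C6 at 2.16 Å (0.28). The guess that C8-C1 would be clearly ahead at the transition state does not hold: C8-C6 is the shorter, and the bond orders are nearly equal.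

The climb to that point comes to a barrier of 6.7 kcal/mol in electronic energy above the complex of the two partners at ωB97M-V/def2-TZVP//B3LYP-D3(BJ)/def2-SVP in the gas phase, beside a barrier of 3.6 kcal/mol in electronic energy above the complex of the two partners at B3LYP-D3(BJ)/def2-SVP in the gas phase. The blind forecast of 10.0 kcal/mol for the barrier in electronic energy above the complex of the two partners at B3LYP-D3(BJ)/def2-SVP in the gas phase came out 6.4 kcal/mol too high.

How far have the bonds changed at that point? The blind forecast that the transition state would be early holds: judged by how far the bond changes have come at the transition state, 26% on average (under 40% early, over 60% late), the transition state is early; the per cent of the stretch says where it lies on the way, which is another measure.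

Do C8-C1 and C8-C6 change together or one after the other? The blind forecast that C8-C1 would change before C8-C6 along the path has the numbers leaning against it: they put C8-C6 ahead, though not by enough on every measure for a firm call.

And how many stages does the path have? The forecast that the path would run in one stage holds: the path has a single stage.

Now C8-C1 and C8-C6 once more: at 100% of the stretch of the path in which the bonds change the electronic energy at B3LYP-D3(BJ)/def2-SVP in the gas phase is 50.6 kcal/mol below the complex of the two partners, with C8-C1 at 1.64 Å (bond order 0.94), C8-C6 at 1.47 Å (1.00).

The point at 100% of that stretch is not the path's end: its energy stands 17.7 kcal/mol above the minimum at the product end of the path. The calculation gives a reaction energy of -68.3 kcal/mol in electronic energy between the minima at the two ends of the path at B3LYP-D3(BJ)/def2-SVP in the gas phase.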